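Start with what the drawing puts on the reacting atoms: `COC/[N:7]=[C:1](\C)[O:6][C:5](C)=O>>COC[N:7]([C:1](C)=[O:6])[C:5](C)=O`. As drawn, from left to right, this step is a Mumm rearrangement.

In the reactant, N7 carries a methoxymethyl group, joined through its methylene carbon, and a double bond to C1. C1 carries a methyl group and O6, and the drawing places that methyl group on the same side of the double bond as the methylene carbon on N7. O6 bridges two carbons: it is bonded to C1 on one side and to C5 on the other. C5 is the carbon of an acetyl group, so it bears a methyl group and a carbonyl oxygen of its own. The molecule has no ring and no formal charge, and N7 and C5 are three bonds apart, through C1 and O6. One molecule stands on each side of the arrow, with no second partner. The methoxy oxygen and the methylene carbon keep the same neighbours throughout.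

N7-C5 forms and O6-C5 breaks, so the acetyl group passes from O6 to N7. C1-O6 rises to a double bond, and C1-N7 drops to a single bond. The product, `COC[N:7]([C:1](C)=[O:6])[C:5](C)=O`, is an imide: N7 now bears the methoxymethyl group and two acetyl groups, one built on C1 and one on C5, and O6 is the carbonyl oxygen of C1.

Barriers from the reactant at its lowest located minimum, in electronic energy, in the gas phase, on geometries optimised at B3LYP-D3(BJ)/def2-SVP. The barrier of this step: 16.7 kcal/mol at B3LYP/def2-SVP; 16.4 kcal/mol at B3LYP-D3(BJ)/def2-SVP; the move, -0.3 kcal/mol. For that change the class's median is -0.9 kcal/mol over 52 steps computed alike; eight of ten lie between -1.8 kcal/mol and +0.3 kcal/mol; this step lies inside that span. In eight of ten or more of these steps the class's median, added to the barrier at B3LYP/def2-SVP, gave the barrier at B3LYP-D3(BJ)/def2-SVP to within 1.2 kcal/mol: on a next step of the class computed alike allow for that much. This step's own sum, 15.8 kcal/mol, misses its barrier at B3LYP-D3(BJ)/def2-SVP by 0.6 kcal/mol: within the allowance; taken as it is, the barrier at B3LYP/def2-SVP misses that at B3LYP-D3(BJ)/def2-SVP by 0.3 kcal/mol; this step is one of the 52 steps counted.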